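Start with the ring of six reacting atoms, and read it off the reaction as drawn: `CC(=O)O/[CH:6]=[CH:2]/[CH:3]=[CH:1]/C.c1coc([CH:9]=[O:4])n1>>CC(=O)O[C@@H:6]1[CH:2]=[CH:3][C@H:1](C)[C@H:9](c2ncco2)[O:4]1`. As drawn, from left to right, this step is a hetero-Diels-Alder reaction of a diene with a heterodienophile. Walk round the ring with me: C1, C3, C2, C6, O4, C9, and back to C1. In the diene `C/[CH:1]=[CH:3]/[CH:2]=[CH:6]/OC(C)=O`, C1 carries the methyl group and C6 carries the oxygen of the ester group. In `[O:4]=[CH:9]c1ncco1`, C9 and O4 are the carbon and the oxygen of the aldehyde group, and C9 stands on a ring of five atoms. Two bonds form, C1-C9 and C6-O4. C1-C3 and C2-C6 each drop to a single bond, C3-C2 rises to a double bond, and C9-O4 drops to a single bond. What you hold in the end is `CC(=O)O[C@@H]1C=C[C@H](C)[C@H](c2ncco2)O1`, with a new ring of six atoms as drawn. The saddle point of this step has the endo shape.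

How high is that saddle point? And when you say "the barrier", which number do you mean? One saddle point carries several numbers, all correct, and you will take them in turn.

To fix the ground, unless the sentence names something else, read every energy as electronic energy at ωB97M-V/def2-TZVP on geometries from B3LYP-D3(BJ)/def2-SVP in the gas phase and every barrier as measured from the separated molecules. Your starting value is a 17.0 kcal/mol barrier above the separated molecules, in electronic energy at ωB97M-V/def2-TZVP//B3LYP-D3(BJ)/def2-SVP in the gas phase. What does the first correction do? The saddle point now stands at an 18.8 kcal/mol barrier above the separated molecules, in electronic energy with zero-point energy at ωB97M-V/def2-TZVP//B3LYP-D3(BJ)/def2-SVP in the gas phase. And one kind of energy further on? Next comes a 17.9 kcal/mol barrier above the separated molecules, in enthalpy at ωB97M-V/def2-TZVP//B3LYP-D3(BJ)/def2-SVP in the gas phase.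

The free energy of activation is the Gibbs energy of the saddle point minus that of the starting molecules in their standard state, the quantity that enters the rate equation. Here the step shows a 32.2 kcal/mol barrier above the separated molecules, in free energy (harmonic, 1 atm) at ωB97M-V/def2-TZVP//B3LYP-D3(BJ)/def2-SVP in the gas phase. Treat the low modes another way, and you have a 33.2 kcal/mol barrier above the separated molecules, in free energy (low modes after Grimme, 1 atm) at ωB97M-V/def2-TZVP//B3LYP-D3(BJ)/def2-SVP in the gas phase. What about the standard state? Move it, and the harmonic figure becomes a 30.4 kcal/mol barrier above the separated molecules, in free energy (harmonic, 1 M) at ωB97M-V/def2-TZVP//B3LYP-D3(BJ)/def2-SVP in the gas phase. Make both choices, and the calculation arrives at a 31.3 kcal/mol barrier above the separated molecules, in free energy (low modes after Grimme, 1 M) at ωB97M-V/def2-TZVP//B3LYP-D3(BJ)/def2-SVP in the gas phase. You can make the same comparison at the level of the geometries: at B3LYP-D3(BJ)/def2-SVP in the gas phase, free energy (low modes after Grimme, 1 M) in place of electronic energy raises the barrier, counted from the separated molecules, by 14.3 kcal/mol.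

Now hold the geometries still and vary the method. Level after level on the same structures (the saddle point and the minima on both sides, from B3LYP-D3(BJ)/def2-SVP), the barrier in electronic energy above the separated molecules in the gas phase reads 13.1 kcal/mol at B3LYP-D3(BJ)/def2-SVP, 15.9 kcal/mol at M06-2X/6-311+G(d,p), 10.8 kcal/mol at PBE0-D3(BJ)/def2-SVP, 18.0 kcal/mol at ωB97X-D/6-311+G(d,p) and 17.0 kcal/mol at ωB97M-V/def2-TZVP. Take the comparisons one at a time. To begin with, with B3LYP-D3(BJ)/def2-SVP as the reference, M06-2X/6-311+G(d,p)//B3LYP-D3(BJ)/def2-SVP gives a barrier, counted from the separated molecules, that is 2.8 kcal/mol higher, in electronic energy in the gas phase. Next, with B3LYP-D3(BJ)/def2-SVP as the reference, PBE0-D3(BJ)/def2-SVP//B3LYP-D3(BJ)/def2-SVP gives a barrier, counted from the separated molecules, that is 2.3 kcal/mol lower, in electronic energy in the gas phase. Finally, with B3LYP-D3(BJ)/def2-SVP as the reference, ωB97X-D/6-311+G(d,p)//B3LYP-D3(BJ)/def2-SVP gives a barrier, counted from the separated molecules, that is 4.9 kcal/mol higher, in electronic energy in the gas phase.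

What happens when you surround the molecules with a continuum? At B3LYP-D3(BJ)/def2-SVP, in electronic energy, a conductor-like polarizable continuum model of toluene in place of the gas phase moves the barrier, counted from the separated molecules, by 0.5 kcal/mol: the two values count as about the same. Next, at B3LYP-D3(BJ)/def2-SVP, in electronic energy, the SMD (solvation model based on density) continuum model of toluene in place of the gas phase moves the barrier, counted from the separated molecules, by 0.9 kcal/mol: the two values count as about the same. Then, at B3LYP-D3(BJ)/def2-SVP, in electronic energy, a conductor-like polarizable continuum model of acetonitrile in place of the gas phase moves the barrier, counted from the separated molecules, by 0.8 kcal/mol: the two values count as about the same. Finally, at B3LYP-D3(BJ)/def2-SVP, in electronic energy, the SMD (solvation model based on density) continuum model of acetonitrile in place of the gas phase moves the barrier, counted from the separated molecules, by 0.5 kcal/mol: the two values count as about the same.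

Where does the step lead? The step has a reaction energy that comes to -22.5 kcal/mol between the minima at the two ends of the path, in electronic energy at B3LYP-D3(BJ)/def2-SVP in the gas phase. The path shows a reaction energy that comes to -28.7 kcal/mol between the minima at the two ends of the path, in electronic energy at ωB97M-V/def2-TZVP//B3LYP-D3(BJ)/def2-SVP in the gas phase.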